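Bonds to track, by label, in `[N-:2]=[N+:1]=[O:7].c1cncc([C:5]#[CH:8])c1>>c1cncc(-[c:5]2[o:7][n:1][n:2][cH:8]2)c1`: O7-C5 and N2-C8. The step drawn here, read from left to right, is a 1,3-dipolar cycloaddition of nitrous oxide to an alkyne.

Left side: nitrous oxide is a three-atom chain, N2 bonded to N1 and N1 bonded to O7, each link drawn double, with a formal minus charge on N2 and a formal plus charge on N1. The alkyne is an ethynylpyridine: a six-membered ring with one ring nitrogen, and the triple bond C5-C8 attached at the ring carbon two atoms along from that nitrogen. C5 is the alkyne carbon bonded to the pyridine ring; C8 is the outer one and carries a hydrogen. Right side, one molecule: a five-membered ring of O7, N1, N2, C8 and C5, joined through C5 to the pyridine ring. O7-C5 is a new bond from the oxygen end of the chain to the ring-bearing alkyne carbon, and N2-C8 is a new bond from the nitrogen end of the chain to the carbon with the hydrogen. Neither partner loses an atom, and no link between labelled atoms is gone outright. C5-C8 drops from a triple to a double bond, and O7-N1 drops to a single bond, leaving O7 with two ring neighbours, N1 and C5. The product is drawn neutral, with no formal charges.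

All energies are electronic energies in the gas phase; both levels are run on one set of geometries, from B3LYP-D3(BJ)/def2-SVP; reaction energies are differences between the separate, relaxed molecules of the two sides. This step's reaction energy reads -45.4 kcal/mol at B3LYP-D3(BJ)/def2-SVP and -39.7 kcal/mol at B3LYP-D3(BJ)/def2-TZVP: the reaction energy shifts by +5.7 kcal/mol. For this class (119 counted steps), the shift has its median at +5.8 kcal/mol; +5.3 kcal/mol to +6.3 kcal/mol holds eight of ten; among those counted, this step lies inside that span. Given a further step of the class, the reaction energy at B3LYP-D3(BJ)/def2-TZVP is estimated as the one at B3LYP-D3(BJ)/def2-SVP plus 5.8 kcal/mol, allowing 0.5 kcal/mol (how far that span reaches from its median); such a margin covers the move from one level to the other and says nothing of the error left at the second. For this step the rule yields -45.4 kcal/mol plus 5.8 kcal/mol, that is -39.6 kcal/mol; at B3LYP-D3(BJ)/def2-TZVP the calculation gives -39.7 kcal/mol; the difference, 0.1 kcal/mol, is inside the margin; the rule aside, 5.7 kcal/mol separates the value at B3LYP-D3(BJ)/def2-SVP from the value at B3LYP-D3(BJ)/def2-TZVP.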